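`C[C:9]1(C)[CH:5]=[CH:6][C:4](c2ccccc2F)=[CH:2][S:8]1`

Two methyl groups sit on C9, the saturated ring carbon bonded to S8. A fluorophenyl group sits on C4, with its fluorine on the ring carbon next to the point of attachment. C2, the carbon between C4 and S8, carries one hydrogen, and so do C5 and C6. The reaction as drawn is `C[C:9]1(C)[CH:5]=[CH:6][C:4](c2ccccc2F)=[CH:2][S:8]1>>C[C:9](C)=[CH:5]/[CH:6]=[C:4](/c1ccccc1F)[CH:2]=[S:8]`.

The step drawn here, read from left to right, is a six-electron ring opening of a 2H-thiopyran, in which the bond from sulfur to the saturated ring carbon breaks, to an open-chain thiocarbonyl compound with a cis middle double bond.

Reading the two drawings side by side, S8-C9 breaks. C5-C6 and C4-C2 are the double bonds of the ring, and each drops to a single bond. S8-C2, C9-C5 and C6-C4 each rise to a double bond. In the open form, S8 stands at one end of the chain, on C2, and C9 stands at the other with its two methyl groups.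

From the structures one would expect a single transition state and no intermediate. The forecaster reasoned that the whole reorganisation would be one pericyclic event. It reasoned that the new carbon-sulfur double bond would be a weak, poorly stabilised pi bond. It also thought that the open form would give up the cyclic delocalisation of the sulfur lone pair, a mistaken premise, since the saturated C9 interrupts conjugation round the ring and the lone pair is delocalised only along the diene. This opening should run uphill, and the transition state should look like the open thioaldehyde side and come late. The forecaster argued that growing conjugation would only partly repay the loss of S8-C9, and it guessed a barrier on that ground.

What follows is electronic energy at B3LYP-D3(BJ)/def2-SVP in the gas phase wherever nothing else is named, with each barrier counted from the minimum at the reactant end of the path. By bond order is meant the Wiberg bond order in the IAO basis, by charge the IAO charge.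

The atoms to watch along the path are S8 and C9. Take the bond between them on the climb: 25% into the stretch of the path in which the bonds change, the electronic energy at B3LYP-D3(BJ)/def2-SVP in the gas phase stands at 13.8 kcal/mol above the minimum at the reactant end of the path; S8-C9 is 2.21 Å long (bond order 0.78).

Where does the transition state lie? The transition state comes at 73% of the stretch of the path in which the bonds change. The blind forecast that the transition state would be late holds: judged by how far the bond change has come at the transition state, 77% (under 40% early, over 60% late), the transition state is late; the per cent of the stretch says where it lies on the way, which is another measure.

How many stages does the path have? The blind forecast that the path would run in one stage holds: the path runs in one stage.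

Two figures describe the height of the saddle point. One is a barrier of 32.0 kcal/mol in electronic energy above the minimum at the reactant end of the path at ωB97M-V/def2-TZVP//B3LYP-D3(BJ)/def2-SVP in the gas phase. The other, belonging to the path itself, is a barrier of 23.8 kcal/mol in electronic energy above the minimum at the reactant end of the path at B3LYP-D3(BJ)/def2-SVP in the gas phase. The blind forecast of 29.0 kcal/mol for the barrier in electronic energy above the minimum at the reactant end of the path at B3LYP-D3(BJ)/def2-SVP in the gas phase lies 5.2 kcal/mol over the calculated value.

Then back to S8 and C9: 98% into the stretch of the path in which the bonds change, the electronic energy at B3LYP-D3(BJ)/def2-SVP in the gas phase stands at 22.7 kcal/mol above the minimum at the reactant end of the path; S8-C9 is 2.90 Å long (bond order 0.10). At 98% of that stretch the path is not yet at its end: the energy there lies 3.1 kcal/mol above the minimum at the product end of the path. The calculation puts the step as a whole at a 19.6 kcal/mol reaction energy in electronic energy between the minima at the two ends of the path at B3LYP-D3(BJ)/def2-SVP in the gas phase.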